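What barrier does the step below have at each of three levels of theory, and what shift separates each other level from the level of the geometry?

The answer starts from the reactant `C[C:9]1=[C:6](c2cccc(C#N)c2)[CH2:4]C[CH2:8]1`, which has a five-membered ring with a double bond between C9 and C6. C9 carries a methyl group, and C6 carries a phenyl group with a cyano group in the meta position. Two ring methylene carbons stand next to the double bond: C4 is bonded to C6 and bears H4, and C8 is bonded to C9 and bears H8. One unlabelled ring methylene carbon links C4 and C8.

The step as drawn is `C[C:9]1=[C:6](c2cccc(C#N)c2)[CH2:4]C[CH2:8]1>>C[C:9]1=[CH:8]C[CH:4]=[C:6]1c1cccc(C#N)c1.[H][H]`.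

As drawn, from left to right, this step is a loss of dihydrogen from a five-membered ring (a 1,4-elimination across the ring).

Reading the two sides against each other, H4-C4 and C8-H8 break and H4-H8 forms. Both departing hydrogens end up in one molecule, `[H][H]`, and the ring remains in `C[C:9]1=[CH:8]C[CH:4]=[C:6]1c1cccc(C#N)c1`. In the drawn product, C4-C6 rises to a double bond, C9-C8 rises to a double bond, and C6-C9 drops to a single bond. The methyl group stays on C9 and the substituted phenyl group stays on C6.

Three questions stand open. How high is the saddle point of this step above the reactant? What is the reaction energy between the two sides? How far do these numbers differ from one level to another?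

The saddle point and the minima on both sides were optimised at B3LYP-D3(BJ)/def2-SVP, and every other level is a single point on those geometries. The level is B3LYP-D3(BJ)/def2-SVP in the gas phase, the energies are given in electronic energy and a barrier is counted from the reactant at its lowest located minimum, unless something else is named. For the step as drawn, the calculation arrives at a 61.2 kcal/mol barrier at B3LYP-D3(BJ)/def2-SVP in the gas phase, in electronic energy, above the reactant at its lowest located minimum. The two sides of the equation are separated by a reaction energy of 33.6 kcal/mol at B3LYP-D3(BJ)/def2-SVP in the gas phase, in electronic energy, between the separate, relaxed molecules of the two sides.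

The next level to take up is ωB97M-V/def2-TZVP. The step now has a 64.9 kcal/mol barrier at ωB97M-V/def2-TZVP//B3LYP-D3(BJ)/def2-SVP in the gas phase, in electronic energy, above the reactant at its lowest located minimum. Its two sides are separated by a reaction energy of 33.4 kcal/mol at ωB97M-V/def2-TZVP//B3LYP-D3(BJ)/def2-SVP in the gas phase, in electronic energy, between the separate, relaxed molecules of the two sides. Going from B3LYP-D3(BJ)/def2-SVP to ωB97M-V/def2-TZVP//B3LYP-D3(BJ)/def2-SVP, in electronic energy in the gas phase, raises the barrier, counted from the reactant at its lowest located minimum, by 3.7 kcal/mol.

The remaining level is ωB97X-D/def2-TZVP. Here the step has a 66.7 kcal/mol barrier at ωB97X-D/def2-TZVP//B3LYP-D3(BJ)/def2-SVP in the gas phase, in electronic energy, above the reactant at its lowest located minimum. Its two sides are separated by a reaction energy of 34.8 kcal/mol at ωB97X-D/def2-TZVP//B3LYP-D3(BJ)/def2-SVP in the gas phase, in electronic energy, between the separate, relaxed molecules of the two sides. Going from B3LYP-D3(BJ)/def2-SVP to ωB97X-D/def2-TZVP//B3LYP-D3(BJ)/def2-SVP, in electronic energy in the gas phase, raises the barrier, counted from the reactant at its lowest located minimum, by 5.5 kcal/mol.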